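The structures as drawn, `C[Si](C)(C)[N:6]=[N+:5]=[N-:9].FC(F)(F)OC[C:2]#[CH:7]>>C[Si](C)(C)[n:6]1[n:5][n:9][cH:7][c:2]1COC(F)(F)F`, put a trimethylsilyl group on N6, the azide nitrogen bonded to silicon. N5 stands in the middle of the nitrogen chain, and N9 is its terminal atom, with no substituent. The alkyne has a hydrogen on C7, its terminal carbon, while C2 bears a methylene group, and that methylene leads through an oxygen to a trifluoromethyl group. Both substituted atoms, N6 and C2, are thus the ones that become joined, and the hydrogen-bearing C7 meets the unsubstituted N9. The step drawn here, read from left to right, is a 1,3-dipolar cycloaddition of an azide to an alkyne. Two bonds form, N6-C2 and N9-C7, and the product has a five-membered ring of three nitrogens and two carbons, with the silicon on N6 and the side chain on the neighbouring C2.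

The saddle point and the minima on both sides were optimised at B3LYP-D3(BJ)/def2-SVP, and at the saddle point the reacting atoms form a ring of five atoms. Every other level named here is a single point on those optimised structures. What barrier does the level of the optimisation assign to this saddle point? What do the two single-point levels give for it? And what separates each of them from the level of the optimisation, and in which direction?

The setting, unless another is named: electronic energy, B3LYP-D3(BJ)/def2-SVP, the gas phase, with a barrier measured from the separated molecules. Computed on this footing, the step has a barrier of 11.6 kcal/mol in electronic energy above the separated molecules at B3LYP-D3(BJ)/def2-SVP in the gas phase. The first single-point level gives a barrier of 19.2 kcal/mol in electronic energy above the separated molecules at B3LYP/6-31G(d)//B3LYP-D3(BJ)/def2-SVP in the gas phase. The second gives a barrier of 18.1 kcal/mol in electronic energy above the separated molecules at ωB97X-D/6-311+G(d,p)//B3LYP-D3(BJ)/def2-SVP in the gas phase.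

Now the reaction energies. The level of the optimisation assigns the drawn step a reaction energy of -71.6 kcal/mol in electronic energy between the separate, relaxed molecules of the two sides at B3LYP-D3(BJ)/def2-SVP in the gas phase. From the first single-point level comes a reaction energy of -64.9 kcal/mol in electronic energy between the separate, relaxed molecules of the two sides at B3LYP/6-31G(d)//B3LYP-D3(BJ)/def2-SVP in the gas phase. The second yields a reaction energy of -72.5 kcal/mol in electronic energy between the separate, relaxed molecules of the two sides at ωB97X-D/6-311+G(d,p)//B3LYP-D3(BJ)/def2-SVP in the gas phase.

That leaves the question of the separation at the saddle point, taken in the same sequence of levels. Going from B3LYP-D3(BJ)/def2-SVP to B3LYP/6-31G(d)//B3LYP-D3(BJ)/def2-SVP, in electronic energy in the gas phase, raises the barrier, counted from the separated molecules, by 7.6 kcal/mol. For the remaining level, going from B3LYP-D3(BJ)/def2-SVP to ωB97X-D/6-311+G(d,p)//B3LYP-D3(BJ)/def2-SVP, in electronic energy in the gas phase, raises the barrier, counted from the separated molecules, by 6.5 kcal/mol.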